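Groups at the reacting atoms, read off the drawing: `CC(C)(C)[S@@:2](=[O:9])[S:4][CH2:5]c1cccnc1>>CC(C)(C)[S:2][OH:9].c1cncc([CH:5]=[S:4])c1` has a tert-butyl group on S2 and a pyridine ring on C5. As drawn, from left to right, this step is a syn elimination of a thiosulfinate over five centres, giving a thiocarbonyl compound and a sulfenic acid.

Note to self on the reactant, a thiosulfinate: S2 has a double bond to O9 and a single bond to S4, and it is drawn as a stereocentre. S4 links S2 to C5, a methylene carbon with H5 and a second hydrogen. The pyridine ring is attached through the ring carbon meta to the ring nitrogen. Two products to keep apart. In the sulfenic acid, the tert-butyl group is on S2, S2 is singly bonded to O9, and O9 bears the former H5. In the thioaldehyde, C5 bears the pyridine ring and one hydrogen and is doubly bonded to S4. Bond by bond: H5-O9 forms and H5-C5 breaks, with H5 passing from C5 to O9. S4-S2 breaks. S2-O9 drops to a single bond, and C5-S4 rises to a double bond. At the saddle point, the ring of five atoms is H5, O9, S2, S4 and C5.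

Barriers are told in electronic energy, at B3LYP-D3(BJ)/def2-SVP; as its zero a barrier has the reactant at its lowest located minimum; every structure stays as optimised in the gas phase; a solvent model changes the energy alone. For this step the calculation gives a barrier of 14.8 kcal/mol in the gas phase and of 15.5 kcal/mol in a conductor-like polarizable continuum model of acetonitrile: the change of medium shifts the barrier by +0.7 kcal/mol. Looking at all 96 counted steps of this class, eight of ten shifts lie from +0.1 kcal/mol to +1.5 kcal/mol, around a median of +0.9 kcal/mol; this step belongs to those counted and lies within that span. Should a further step of the class come up, its barrier in the gas phase plus 0.9 kcal/mol stands for the one in the conductor-like model of acetonitrile, in most cases within 0.8 kcal/mol (so far does the span reach from its median); the margin is as wide as the shift scatters in the class and says nothing of a model's accuracy; the margin of this class is larger than half of its median shift (0.8 kcal/mol against 0.9 kcal/mol): in eight of ten counted steps the barrier shifts the same way, by +0.1 kcal/mol at one end and +1.5 kcal/mol at the other, so the class gives the direction and not the size. Taking this step as the case, 14.8 kcal/mol plus 0.9 kcal/mol is 15.7 kcal/mol; in the conductor-like model of acetonitrile the calculation finds 15.5 kcal/mol; the gap, 0.2 kcal/mol, lies inside the margin; without the 0.9 kcal/mol of the rule the gap is 0.7 kcal/mol.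

How often such an estimate holds was counted on some computed cases of the class; for further cases it may hold less often.

Oxidised sulfur needs a larger basis than def2-SVP. This step's gas-phase barrier is better taken from ωB97M-V/def2-TZVP, which on the same geometries gives 24.6 kcal/mol.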